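The bonds to be made in `COC(=O)[C:5](C)=[N+:3]=[N-:2].C/[N:7]=[CH:9]/CC(F)F>>COC(=O)[C@:5]1(C)[N:3]=[N:2][N:7](C)[C@@H:9]1CC(F)F` are C5-C9 and N2-N7. As drawn, from left to right, this step is a 1,3-dipolar cycloaddition of a diazo compound to an imine. No bond is drawn as cut clean through: the two that give way on the drawing are double bonds, C5-N3 and C9-N7, and each drops to a single bond. The diazo compound, `COC(=O)[C:5](C)=[N+:3]=[N-:2]`, has its carbon C5 carrying a methyl group and a methyl ester group, with a double bond to N3. N3 bears a formal positive charge and is double-bonded in turn to the end nitrogen N2, which bears a formal negative charge. The imine, `C/[N:7]=[CH:9]/CC(F)F`, has a double bond between N7 and C9. N7 carries a methyl group, and C9 carries one hydrogen and a two-carbon chain, a methylene group leading to a carbon with two fluorines and a hydrogen. New in `COC(=O)[C@:5]1(C)[N:3]=[N:2][N:7](C)[C@@H:9]1CC(F)F` is a ring of five atoms, C5, N3, N2, N7 and C9, with both formal charges gone. C5 now bears the ester group, the methyl group, N3 and C9; C9 bears its hydrogen, its chain, N7 and C5, and the drawing gives both carbons a defined configuration. N7 now has three single bonds, to its methyl group, C9 and N2. The geometries come from B3LYP-D3(BJ)/def2-SVP; the barriers, electronic energies in the gas phase, count from the separated molecules. This step's barrier is 17.2 kcal/mol at B3LYP-D3(BJ)/def2-SVP and 20.7 kcal/mol at ωB97M-V/def2-TZVP: it moves by +3.5 kcal/mol. The median move among 68 steps of its class computed alike is +3.1 kcal/mol; eight of ten moves range from +2.0 kcal/mol to +4.2 kcal/mol: this step lies inside that span. The ωB97M-V/def2-TZVP barrier of a next step computed alike is estimated from its B3LYP-D3(BJ)/def2-SVP barrier by adding the class's median, and 1.1 kcal/mol is the allowance: for eight of ten or more of the counted steps the allowance was enough. This step's own barriers, 17.2 kcal/mol at B3LYP-D3(BJ)/def2-SVP and 20.7 kcal/mol at ωB97M-V/def2-TZVP, differ by 3.5 kcal/mol; adding the median gives 20.3 kcal/mol and leaves 0.4 kcal/mol: within the allowance. None of the 68 steps counted is this step.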